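Faced with `[C@H]1([C@H](O[C@H]([C@@H]1O)n1cnc2c1ncnc2N)CN(CC[C@@H](C(=O)O)N)[C@H]([C:3]#[CH:8])C)O.c1cc(ccc1F)C[N:5]=[N+:9]=[N-:4]>>N[C@H](C(=O)O)CCN([C@H]([c:3]1[cH:8][n:4][n:9][n:5]1Cc1ccc(cc1)F)C)C[C@H]1O[C@@H](n2c3ncnc(N)c3nc2)[C@@H]([C@@H]1O)O`, the forecaster thought of the azide and the alkyne as two linear units that would have to bend. This is a cycloaddition of an azide to a terminal alkyne that gives the 1,5-triazole. As drawn, C3 bears the branched carbon with its methyl group and tertiary amine, and C8 bears a hydrogen. N5 bears the fluorobenzyl group, and N4 is the terminal nitrogen of the azide. Two bonds form, C8-N4 and C3-N5.

The forecaster reasoned that the barrier would be mostly the cost of this bending and of beginning to disrupt the two pi systems. The forecaster judged that neither partner was activated, since the alkyne was neither strained nor strongly electron poor. The fluorobenzyl group was expected to have little electronic influence. A barrier typical of unactivated azide and alkyne pairs was what the forecaster expected. The forecaster reasoned that two effects should push that figure slightly upward. The forecaster argued that this regiochemistry would bring the branched carbon close to the benzyl group on N5. The forecaster assumed that the large flexible substrate could gain stabilisation from contact with the fluorobenzyl azide, and that some of it might be lost at the saddle point. The forecaster pictured a transition state with two forming bonds of unequal length. The forecaster reasoned that terminal N4 and the CH carbon C8 could approach closely because that pair was unhindered. The forecaster expected C3 and N5 to lag and to stay further apart.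

The structures and energies were produced by the neural network potential OrbMol v2. The potential aims to copy ωB97M-V with def2-TZVPD. Geometries and energies both carry a correction from a small network taught on like steps at the potential's target DFT level. The scale is gas-phase electronic energy, from the two partners' complex. For the step as a whole the calculation reports a -69.3 kcal/mol reaction energy from the first minimum to the last. The transition state defines an activation barrier of 24.8 kcal/mol. The blind forecast of 26.0 kcal/mol for the barrier ended up 1.2 kcal/mol too high. One arrangement and conformer of the partners was followed, and a lower one may exist.

Next comes the bonding at the saddle point. Charges and Wiberg bond orders were taken from GFN2-xTB. The two forming bonds carry a C8-N4 bond order of 0.30 in the transition state and a C3-N5 bond order of 0.24. The alkyne unit shows a C8-C3 bond order of 2.57. The azide unit shows an N5-N9 bond order of 1.47 and an N9-N4 bond order of 2.06.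

The lengths complete the account. The triazole ring of the product has C8-N4 measuring 1.35 Å at the product end and C3-N5 at 1.35 Å at the product end of the path. The transition state has a C8-N4 separation of 2.09 Å. The guess of 2.05 Å for C8-N4 proved 0.04 Å too short. Its partner in the forming ring has C3-N5 at 2.18 Å at the saddle point. The guess of 2.25 Å for C3-N5 ended up 0.07 Å too long.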